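Student: When somebody quotes the barrier for this cycloaddition, which number do they mean?

Tutor: Let us start with the drawn structures. The diene `[CH2:2]=[CH:3]/[CH:4]=[CH:8]/SC` is a chain of four carbons, C2, C3, C4 and C8, and C8 carries a methylthio group. In `O=C1[CH:5]=[CH:6]C(=O)O1` the carbons C5 and C6 share a double bond inside a five-membered anhydride ring, and each of them stands next to a carbonyl group. The product `CS[C@H:8]1[CH:4]=[CH:3][CH2:2][C@H:5]2C(=O)OC(=O)[C@@H:6]12` shows what must happen. C2-C5 forms and C8-C6 forms. C2-C3, C4-C8 and C5-C6 each drop to a single bond, while C3-C4 rises to a double bond. The reacting atoms form a ring of six atoms at the transition state, and the approach is endo.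

A forecaster who saw only the structures reasoned that the sulfur lone pair would push up the diene's occupied frontier orbital. It reasoned that the two carbonyl groups would pull down the empty orbital of the partner. From this pairing the barrier was expected to lie below that of a plain diene with such a partner. The forecaster reasoned that two pi bonds would be traded for two sigma bonds, and that the step should therefore release a lot of energy.

Before any energy we need a convention: the level is ωB97M-V/def2-TZVP//B3LYP-D3(BJ)/def2-SVP in the gas phase and the energies are given in electronic energy, unless something else is named; a barrier is counted from the separated molecules. With that fixed, the calculation gives a barrier of 9.2 kcal/mol in electronic energy above the separated molecules at ωB97M-V/def2-TZVP//B3LYP-D3(BJ)/def2-SVP in the gas phase. On the height of the saddle point, the blind forecast of 11.0 kcal/mol for the barrier in electronic energy above the separated molecules at ωB97M-V/def2-TZVP//B3LYP-D3(BJ)/def2-SVP in the gas phase lies 1.8 kcal/mol over the calculated value and counts as a hit. The products' side has a -42.9 kcal/mol reaction energy in electronic energy between the separate, relaxed molecules of the two sides at ωB97M-V/def2-TZVP//B3LYP-D3(BJ)/def2-SVP in the gas phase. The blind forecast of -38.0 kcal/mol for the reaction energy in electronic energy between the separate, relaxed molecules of the two sides at ωB97M-V/def2-TZVP//B3LYP-D3(BJ)/def2-SVP in the gas phase lies 4.9 kcal/mol over the calculated value.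

Now your question proper. The saddle point stays the same structure, and keeping the structures of the saddle point and of the minima on both sides as B3LYP-D3(BJ)/def2-SVP gave them, the barrier in electronic energy above the separated molecules in the gas phase is 0.9 kcal/mol at B3LYP-D3(BJ)/def2-SVP, 1.2 kcal/mol at B3LYP-D3(BJ)/6-31G(d), -1.2 kcal/mol at PBE0-D3(BJ)/def2-SVP, 10.5 kcal/mol at ωB97X-D/def2-TZVP and 9.2 kcal/mol at ωB97M-V/def2-TZVP. Take each against the geometry's own level. With the other small basis, going from B3LYP-D3(BJ)/def2-SVP to B3LYP-D3(BJ)/6-31G(d)//B3LYP-D3(BJ)/def2-SVP, in electronic energy in the gas phase, moves the barrier, counted from the separated molecules, by 0.3 kcal/mol, which counts as about the same. Changing the functional, going from B3LYP-D3(BJ)/def2-SVP to PBE0-D3(BJ)/def2-SVP//B3LYP-D3(BJ)/def2-SVP, in electronic energy in the gas phase, lowers the barrier, counted from the separated molecules, by 2.1 kcal/mol. And finally, going from B3LYP-D3(BJ)/def2-SVP to ωB97X-D/def2-TZVP//B3LYP-D3(BJ)/def2-SVP, in electronic energy in the gas phase, raises the barrier, counted from the separated molecules, by 9.5 kcal/mol.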